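`N#C[C:3]([O:4][CH2:5][CH:6]=[CH2:8])=[S:9]`

The ring of atoms in which the bonds change has six members at the saddle point, a chair made of S9, C3, O4, C5, C6 and C8, and the reaction as drawn is `N#C[C:3]([O:4][CH2:5][CH:6]=[CH2:8])=[S:9]>>N#C[C:3](=[O:4])[S:9][CH2:8][CH:6]=[CH2:5]`. As drawn, from left to right, this step is a concerted [3,3] rearrangement of an O-allylic thiono compound to the S-allylic thiolo compound. In the reactant, C3 has a double bond to S9, a single bond to O4 and the cyano group as its third substituent. O4 carries an allyl chain, with C5 as the methylene on oxygen, C6 as the inner alkene carbon and C8 as the terminal alkene methylene. The O4-C5 bond breaks and the S9-C8 bond forms. C3-O4 rises to a double bond and S9-C3 drops to a single bond. On the chain, C5-C6 rises to a double bond and C6-C8 drops to a single bond. The product has a new carbonyl at C3, and S9 bears the allyl chain through C8, with C5 as its new terminal methylene. Measured from the reactant at its lowest located minimum, the two barriers share one level, B3LYP-D3(BJ)/def2-SVP, which also gave geometries and harmonic frequencies; the gas counts as ideal, 1 atm, 298.15 K; in this class one molecule passes through the saddle point. To reach a free energy of activation the electronic barrier is corrected for zero-point energy, for thermal enthalpy and, through minus the temperature times its change, for entropy. This step's barrier: 25.9 kcal/mol in electronic energy, 25.3 kcal/mol in free energy; the correction is -0.6 kcal/mol. Four in five of 236 counted steps of the class show a correction from -1.6 kcal/mol to -0.1 kcal/mol, median -0.9 kcal/mol; this step's correction lies inside that range. With 0.9 kcal/mol taken off, the electronic barrier met the barrier in free energy within 0.8 kcal/mol in at least four of five counted steps; the same serves for a further step of the class. On this step the rule predicts 25.0 kcal/mol, the calculation finds 25.3 kcal/mol, 0.3 kcal/mol away, inside the margin.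

How often such an estimate holds was counted on some computed cases of the class; for further cases it may hold less often.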